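The bonds to be made and broken are read from `[BH3-:8][NH3+:4].FC(F)(F)c1ccc([C:7](C(F)(F)F)=[O:5])cc1>>[BH2:8][NH2:4].FC(F)(F)c1ccc([C@@H:7](C(F)(F)F)[OH:5])cc1`: H4-O5 and H8-C7 form, H4-N4 and B8-H8 break. The step drawn here, read from left to right, is a transfer of two hydrogens from an amine borane to a carbonyl group.

What supplies the hydrogens? It is ammonia borane, one molecule in which B8 and N4 are joined directly. B8 carries three hydrogens, one of them H8, and a formal negative charge. N4 carries three hydrogens, one of them H4, and a formal positive charge. So the two hydrogens that move stand on neighbouring atoms.

What receives them? The partner is a ketone. C7 is double-bonded to O5, and neither atom carries a hydrogen. Beyond O5, C7 bears a trifluoromethyl group and a six-membered benzene ring. That ring carries a second trifluoromethyl group at the position opposite C7.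

Which hydrogen ends up on which atom? The hydrogen on boron, H8, goes to the carbonyl carbon C7, and the hydrogen on nitrogen, H4, goes to the carbonyl oxygen O5. C7-O5 drops to a single bond. The benzene ring and both trifluoromethyl groups keep every bond they have as drawn.

What stands on the right-hand side? One molecule is the aminoborane, in which B8 and N4 each carry two hydrogens and neither atom carries a formal charge. The other is an alcohol: O5 now bears the former H4 as a hydroxyl group, and C7 now holds the former H8, O5, the trifluoromethyl group and the benzene ring. These four different groups give a stereocentre at C7, drawn in one configuration.

Barriers from the complex of the two partners, in electronic energy, in the gas phase, on geometries optimised at B3LYP-D3(BJ)/def2-SVP. From the separated molecules this step's barrier at B3LYP-D3(BJ)/def2-SVP reads -4.7 kcal/mol: the minus sign means that the saddle point lies below them; they first bind to a complex 11.2 kcal/mol below them, and from that complex the barriers here are counted. Keep basis-set superposition in mind: with a double-zeta basis, partners that sit close use each other's basis functions, so the complex and the saddle point both come out a few kcal/mol too low relative to the separated molecules.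

+3.2 kcal/mol: by so much this step's barrier moves from B3LYP-D3(BJ)/def2-SVP, 6.5 kcal/mol, to ωB97M-V/def2-TZVP, 9.7 kcal/mol. Its class, 155 steps computed alike, has a median of +3.4 kcal/mol for that change, with eight of ten from +2.4 kcal/mol to +4.3 kcal/mol: this step lies inside that span. Add the class's median to a barrier at B3LYP-D3(BJ)/def2-SVP: in eight of ten or more of these steps the sum lay within 1.0 kcal/mol of the barrier at ωB97M-V/def2-TZVP; on a next step of the class allow for as much. This step's own sum, 9.9 kcal/mol, misses its barrier at ωB97M-V/def2-TZVP by 0.2 kcal/mol: within the allowance; taken as it is, the barrier at B3LYP-D3(BJ)/def2-SVP misses that at ωB97M-V/def2-TZVP by 3.2 kcal/mol; this step is itself among the 155 steps counted.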